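Start at the carbon next to the carbonyl group in `CC[CH:1](CC)[C:8](=O)[N:2]=[N+:4]=[N-:5]`. C1 carries two ethyl groups, one hydrogen and the carbonyl carbon C8. Both ethyl groups are joined to C1 through their methylene carbons, and they are identical, so C1 is drawn as a carbon with no stereochemistry to track. C8 holds the carbonyl oxygen on one side and, on the other, a chain of three nitrogens. N2 is the chain atom bonded to C8, N4 stands in the middle with the formal positive charge, and N5 stands at the end with the formal negative charge. Double bonds link the three nitrogens in the drawing.

Now for what happens at these atoms. C1 shifts from carbon to nitrogen: the new bond C1-N2 forms while C1-C8 breaks. In the same step N2-N4 breaks, and N4 and N5 leave as `[N:4]#[N:5]`, a separate molecule, with N4-N5 rising to a triple bond. C8-N2 rises to a double bond.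

The organic product is the isocyanate `CC[CH:1](CC)[N:2]=[C:8]=O`. Its connections are easy to trace from the starting material. The two ethyl groups and the hydrogen stay on C1, so the whole branched alkyl group that was attached to the carbonyl carbon now hangs from N2. C8 keeps its oxygen and now stands between that oxygen and N2. All six carbons of the reactant remain in this product, and of the three nitrogens, N2 is the one that remains with them.

A card of this reaction's class is counted over 34 reactions that we have computed ourselves, each with a path that joins its two ends; each is, as drawn, a Curtius rearrangement; all of them start from an acyl azide in which a secondary carbon shifts (Curtius). Energies are electronic energies at ωB97M-V/def2-TZVP//B3LYP-D3(BJ)/def2-SVP in the gas phase; a barrier counts from the minimum at the reactant end of the path. On the card the middle eight tenths of the barriers run from 25.7 kcal/mol to 29.6 kcal/mol, around a median of 26.5 kcal/mol. With each member left out in turn, the median of the others misses its barrier by 1.1 kcal/mol on the mean and comes within two kcal/mol for 79% of them. Made without this reaction, the estimate is 26.6 kcal/mol. Calculated, the barrier is 25.6 kcal/mol. Against the card's middle eight tenths this barrier lies at the span's lower edge. The estimate is 1.0 kcal/mol too high; this miss is about as large as the card's mean error, 1.1 kcal/mol. At the saddle point, for C1-N2 the card's middle eight tenths run from 2.19 Å to 2.26 Å, the card's estimate is 2.20 Å, the calculated length 2.21 Å; for C1-C8 the card's middle eight tenths run from 1.60 Å to 1.64 Å, the card's estimate is 1.60 Å, the calculated length 1.60 Å; for N2-N4 the card's middle eight tenths run from 1.75 Å to 1.81 Å, the card's estimate is 1.79 Å, the calculated length 1.79 Å. By how far its bonds have changed, this is an early transition state.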